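`N#C[C@H:3]1C[C@@H:6]2[N:4]1[CH2:5]2`

Given that C3-C6 has to form while C6-C5 and C3-N4 break in `N#C[C@H:3]1C[C@@H:6]2[N:4]1[CH2:5]2>>N#C[C@H:3]1C[C@H:6]1[N:4]=[CH2:5]`, what kind of step is this, and where does its barrier stand among the steps of its class? What changes in this step is this: a carbon-carbon bond forms, a carbon-carbon bond breaks, a carbon-nitrogen bond breaks and a carbon-nitrogen single bond becomes a double bond; the class of this step holds steps that start from one molecule, taken from two public data sets and computed anew, that share one pattern of such changes with it. Membership goes by the changing bonds and by which of them share an atom, not by what else the molecule bears; the largest member has 10 non-hydrogen atoms. The reactant is an uncharged bicyclic amine with no hydrogen on its nitrogen: N4 is bonded to three carbons, C3, C5 and C6. A three-membered ring runs through N4, C5 and C6, and a four-membered ring runs through N4, C3, an unlabelled methylene carbon and C6, so the two rings share N4 and C6. C3 bears the cyano group and one hydrogen, C6 bears one hydrogen, and C5 is a methylene carbon with two hydrogens. C3 and C6 are drawn as stereocentres. C3-C6 joins two carbons that the unlabelled methylene carbon already links. C6-C5 breaks and opens the three-membered ring, C3-N4 breaks and opens the four-membered ring, and C5-N4 rises to a double bond. New in the product `[CH2:5]=[N:4][C@@H:6]1C[C@@H:3]1C#N` is a cyclopropane ring of C3, C6 and the methylene carbon, with the cyano group on C3 and, on C6, N4, now bonded by a double bond to the methylene end C5. Counted from the minimum at the reactant end of the path: electronic energies, gas phase, geometries from B3LYP-D3(BJ)/def2-SVP throughout. 70.5 kcal/mol at M06-2X/def2-TZVP, 71.7 kcal/mol at ωB97M-V/def2-TZVP: this step's barrier moves by +1.2 kcal/mol between the two. In its class, 162 steps computed alike, the same change comes to -0.3 kcal/mol in the median and to between -1.4 kcal/mol and +1.0 kcal/mol in eight of ten: this step lies over the upper end of that span. A small median move, -0.3 kcal/mol: the allowance is what to mind; for a next step computed alike expect the barrier at ωB97M-V/def2-TZVP within 1.3 kcal/mol of its barrier at M06-2X/def2-TZVP plus the class's median: it held in eight of ten or more of these steps. This step's own two misses: 1.2 kcal/mol with nothing added, 1.5 kcal/mol with the median added (70.2 kcal/mol against 71.7 kcal/mol); the second is outside the allowance; on this step the median added makes the miss larger, not smaller. This step is one of the 162 steps counted.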